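A: The forecaster could see the structures, the bonds that change, the level, the medium and what was asked, and it could see no number of the calculation.

B: Which structures? Write the step down for me before we talk about anything else.

A: The step as drawn runs `C[C:7](=[O:2])/[CH:6]=[C:9](/C1CC1)[CH3:4]>>C/[C:7]([OH:2])=[CH:6]/[C:9](C1CC1)=[CH2:4]`.

B: What class of step is that?

A: As drawn, from left to right, this step is a [1,5] sigmatropic shift of hydrogen from a methyl group, cis to the carbonyl group, to the oxygen of an enone or enal, giving a dienol.

B: Read the atoms for me, one at a time.

A: C7 carries O2 and a methyl group. C6 links C7 to C9, and C9 carries the cyclopropyl group and the methyl carbon C4. The cyclopropyl group stays on C9 and the methyl group stays on C7 in both drawings. H4 is bonded to C4 in the reactant and to O2 in the product. H4-C4 breaks and H4-O2 forms. In the drawing C4-C9 rises to a double bond and C9-C6 drops to a single bond. C6-C7 rises to a double bond and C7-O2 drops to a single bond.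

B: What did the forecaster make of the barrier?

A: The forecaster reasoned that the barrier would have to pay for an H4-C4 bond largely broken, with only a weak partial H4-O2 bond in return.

B: And the place of the transition state along the path?

A: The forecaster argued that the carbon-oxygen double bond would be worth more than the carbon-carbon double bond and the H4-O2 bond replacing it, a mistaken tally, since the balance favours the ketone only when the broken H4-C4 bond is counted too. It reasoned that the step would be uphill. It concluded that the transition state should resemble the product and be late.

B: What did that mean for the two distances to H4?

A: The forecaster expected H4-C4 to be stretched past its normal length, and it expected H4-O2 to stay longer than a resting bond of its kind.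

B: Now the calculation. What sort of point are we looking at?

A: The optimised structure is a saddle point with a single imaginary frequency of 1738i cm-1.

B: Begin on the carbon side of the moving hydrogen.

A: The calculation has H4-C4 measuring 1.10 Å at the reactant end of the path and H4-C4 measuring 1.41 Å at the transition state. The forecast of 1.40 Å for H4-C4 turned out 0.01 Å too short, which counts as a hit.

B: And the oxygen side?

A: Here the path has H4-O2 measuring 0.97 Å at the product end of the path and H4-O2 measuring 1.23 Å at the transition state. For this distance, the forecast of 1.22 Å for H4-O2 turned out 0.01 Å too short, which counts as a hit.

B: How high is the climb?

A: Energies are given in electronic energy at ωB97M-V/def2-TZVP//B3LYP-D3(BJ)/def2-SVP in the gas phase and a barrier is counted from the reactant at its lowest located minimum, unless something else is named. The calculation arrives at a barrier that comes to 29.7 kcal/mol above the reactant at its lowest located minimum, in electronic energy at ωB97M-V/def2-TZVP//B3LYP-D3(BJ)/def2-SVP in the gas phase. The blind forecast of 42.0 kcal/mol for the barrier in electronic energy above the reactant at its lowest located minimum at ωB97M-V/def2-TZVP//B3LYP-D3(BJ)/def2-SVP in the gas phase turned out 12.3 kcal/mol too high.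

B: Where does the product lie?

A: The step comes with an 11.2 kcal/mol reaction energy between the reactant and the product, each at its lowest located minimum, in electronic energy at ωB97M-V/def2-TZVP//B3LYP-D3(BJ)/def2-SVP in the gas phase.

B: Turn to the bonding at the saddle point. What holds H4 in place there?

A: Bond orders are Wiberg bond orders in the IAO basis and charges are IAO charges, at B3LYP-D3(BJ)/def2-SVP. The hydrogen is shared with an H4-O2 bond order of 0.43 at the transition state and an H4-C4 bond order of 0.43.

B: Then the chain between C4 and O2: what bond orders does it carry?

A: The calculation has a C4-C9 bond order of 1.35, a C9-C6 bond order of 1.35 and a C6-C7 bond order of 1.38. The carbonyl end stands at a C7-O2 bond order of 1.40.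

B: What about the charges on the atoms that handle the hydrogen?

A: H4 carries a charge of 0.16 e on H4 at the reactant end of the path and a charge of 0.27 e on H4 at the transition state. C4 carries a charge of -0.39 e on C4 at the reactant end of the path and a charge of -0.48 e on C4 at the transition state. O2 carries a charge of -0.44 e on O2 at the reactant end of the path and a charge of -0.44 e on O2 at the transition state.

B: How far have the two bonds to H4 come?

A: H4-C4 has covered 56% of the way to its product bond order, and H4-O2 has covered 52% of the way to its product bond order. The two forming and breaking bonds have made 54% of their change in bond order on average. The calculation assigns the step a synchronicity of 0.96 at the transition state.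

B: And the imaginary mode?

A: H4-O2 makes up 53% of the stretching of the two forming and breaking bonds in the imaginary mode, and H4-C4 makes up 47% of the stretching of the two forming and breaking bonds in the imaginary mode.

B: What is the shape of the whole path, and where does the transition state stand on it?

A: H4-C4 and H4-O2 are about equally far along at the transition state, and the path has a single stage. On the place of the transition state, the blind forecast that the transition state would be late does not hold: the transition state is central.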